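I start with the drawing. `CC[C:3]1=[CH:6][CH:8]=[CH:1]C1` is a ring of five carbons with two double bonds, one between C3 and C6, the other between C8 and C1. An ethyl group sits on C3. C1 carries only hydrogen. A methylene joins C1 back to C3. The two ends of this diene are C3 and C1, and the ethyl group tells them apart. The partner is the alkyne `N#C[C:5]#[CH:4]`. Its triple bond joins C5 and C4. C5 carries the cyano group. C4 carries hydrogen alone.

New bonds must run from C3 and C1 to the two alkyne carbons. I see two ways to pair them. Path 2 joins C3 to C5 and C1 to C4: `CC[C:3]1=[CH:6][CH:8]=[CH:1]C1.N#C[C:5]#[CH:4]>>CC[C@:3]12C[C@H:1]([CH:8]=[CH:6]1)[CH:4]=[C:5]2C#N`. Path 1 joins C3 to C4 and C1 to C5: `CC[C:3]1=[CH:6][CH:8]=[CH:1]C1.N#C[C:5]#[CH:4]>>CC[C@@:3]12C[C@@H:1]([CH:8]=[CH:6]1)[C:5](C#N)=[CH:4]2`. Either way two bonds form, and the reacting atoms make a ring of six at the transition state. Either way C6-C8 rises to a double bond, while C3-C6 and C8-C1 each drop to a single bond and C4-C5 drops from a triple to a double bond. Path 2 puts the cyano-bearing carbon on the ethyl-bearing carbon. Path 1 puts it on C1.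

The forecaster reasoned that the ethyl group would raise the occupied frontier orbital of the diene and would put its largest coefficient on C1. The forecaster reasoned that the cyano group would lower the empty frontier orbital of the alkyne and would put its largest coefficient on C4. The forecaster argued that the best orbital match would pair C1 with C4 and C3 with C5. It judged that the cyano group next to the ethyl-bearing carbon would eat into this preference without cancelling it. The forecaster expected that path 2 would have the lower barrier.

Unless something else is named, an energy here is an electronic energy at ωB97M-V/def2-TZVP on geometries from B3LYP-D3(BJ)/def2-SVP in the gas phase, and a barrier is counted from the separated molecules. On the barriers, the blind forecast that path 2 would have the lower barrier does not hold: the barrier in electronic energy above the separated molecules at ωB97M-V/def2-TZVP//B3LYP-D3(BJ)/def2-SVP in the gas phase on path 1, 15.4 kcal/mol, and that on path 2, 16.0 kcal/mol, are about the same.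

Now I go inside each transition state and ask how far each new bond has come. By bond order is meant the Wiberg bond order in the IAO basis, by charge the IAO charge, at B3LYP-D3(BJ)/def2-SVP. I take path 2 and check both new bonds: C3-C5 stands at 13% of its change in bond order at the transition state of path 2, while C1-C4 stands at 47% of its change in bond order. C1-C4 is further along than C3-C5 at the transition state of path 2. I do the same for path 1: C3-C4 stands at 39% of its change in bond order at the transition state of path 1, while C1-C5 stands at 24% of its change in bond order. C3-C4 is further along than C1-C5 at the transition state of path 1. I place both saddle points along their paths. The transition state is early in both paths.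

I set the two heights side by side. The barrier in electronic energy above the separated molecules at ωB97M-V/def2-TZVP//B3LYP-D3(BJ)/def2-SVP in the gas phase of path 2 and that of path 1 lie 0.6 kcal/mol apart, which counts as about the same. Path 1 and path 2 lie too close to name a winner.

Now the charges at the two saddle points. C1 bonds in both paths, to C4 on path 2 and to C5 on path 1. The charge on C1 at the transition state of path 1, -0.10 e, and that at the transition state of path 2, -0.11 e, are about the same. The ethyl-bearing end comes next: path 2 shows 0.07 e on C3 at the transition state of path 2, and path 1 shows 0.05 e on C3 at the transition state of path 1. On the alkyne carbons, path 2 has -0.12 e on C5 at the transition state of path 2 and -0.14 e on C4. Path 1 has -0.10 e on C5 at the transition state of path 1 and -0.15 e on C4.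

I turn to the two products. The reaction energy in electronic energy between the separate, relaxed molecules of the two sides at ωB97M-V/def2-TZVP//B3LYP-D3(BJ)/def2-SVP in the gas phase on path 1, -40.1 kcal/mol, and that on path 2, -40.9 kcal/mol, are about the same.

One more pair of barriers remains. The barrier in electronic energy above the separated molecules at B3LYP-D3(BJ)/def2-SVP in the gas phase on path 2, 7.4 kcal/mol, is lower than that on path 1, 10.1 kcal/mol.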